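Read from left to right, the drawn reaction is `C[C:8](CC1OCCO1)=[O+:6][BH3-:9]>>C[C@@H:8](CC1OCCO1)[O:6][BH2:9]`. C8 carries a methyl group and a methylene group, and that methylene group joins C8 to a saturated ring. The ring has five members, three carbons and two oxygens, and the ring carbon bonded to the methylene group stands between the two oxygens. Counted along the chain, that ring carbon lies two bonds from C8 and the ring oxygens lie three bonds from it. The third neighbour of C8 in the reactant is O6, joined to it by a double bond as drawn. O6 carries a formal positive charge and is also bonded to B9. B9 bears three hydrogens, H9 among them, and a formal negative charge. The atoms that take part therefore make up a chain of C8, O6, B9 and H9, with the methyl and methylene groups at the carbon end and two further hydrogens on boron.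

As drawn, from left to right, this step is a hydride shift from boron to carbon in the Lewis adduct of a borane and a carbonyl compound.

Between the two drawn structures, H9 leaves boron and arrives on carbon. The new bond is H9-C8, and B9-H9 breaks. C8-O6 drops to a single bond. B9-O6 is drawn as a single bond on both sides. The formal charges on O6 and B9 are gone in the product, which is drawn neutral at every atom. O6 now links C8 to B9 through two single bonds, and B9 has three bonds, one to O6 and one to each of the two hydrogens that remain on it. C8 goes from three neighbours to four. These are H9, O6, the methyl group and the methylene group, four different substituents, and the product is drawn with one configuration at C8. The methyl group, the methylene group and the ring, both of its oxygens included, appear unchanged in the product.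

At B3LYP-D3(BJ)/def2-SVP in the gas phase: electronic energies, counted from the minimum at the reactant end of the path; a bond's progress is the share made of its change in Wiberg bond order between the path's two ends. The step has a barrier of 15.8 kcal/mol and a reaction energy of -32.6 kcal/mol. The saddle point in numbers: H9-C8 2.13 Å (bond order 0.04) and B9-H9 1.24 Å (bond order 0.90). On the mean the two forming and breaking bonds have come 4% of their way at the saddle point; the 180 steps of its class computed alike show a median of 11%, eight of ten between 4% and 14%: this step lies at the lower edge of that span, within a point of its end. Of these steps the half with a reaction energy of -37.6 kcal/mol or under has its saddle points at a median of 12%, the other half at 9%: 3 points apart, the more downhill half the further along, but step by step the tie is weak (a correlation of -0.23 between reaction energy and progress; short of -0.50): in this class the two halves do not part clearly; this step is of the less downhill half. Its class beside two others computed alike, in the order of their median reaction energies; each gives that median and the median of how far the bonds have come at the saddle points: this step's class, 180 steps: -37.6 kcal/mol, 11%; a Claisen-type [3,3]-sigmatropic rearrangement of an allyl vinyl or allyl aryl ether, sulfide or amine, 2,132 steps: -16.3 kcal/mol, 44%; a 1,3-shift of a silyl group from carbon to oxygen, 136 steps: -7.9 kcal/mol, 54%. Eight of ten or more of the steps of this step's class keep within 7 points of its median; allow for as much on a next step of the class.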